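The bonds to be made and broken stand in the labelled reaction `CCO[C@H:6](C)[CH2:1][N+:3](C)(C)[O-:5]>>CCO[C:6](C)=[CH2:1].C[N:3](C)[OH:5]`. As drawn, from left to right, this step is a Cope elimination. The bond that forms is H6-O5, and the two that break are H6-C6 and C1-N3. The reactant `CCO[C@H:6](C)[CH2:1][N+:3](C)(C)[O-:5]` is a neutral amine oxide with two formal charges: positive on N3 and negative on O5. N3 carries two methyl groups, O5 and the methylene carbon C1. C1 is bonded to C6, the stereocentre of the reactant, and C6 carries an ethoxy group, a methyl group and the hydrogen H6. H6 passes from C6 to O5, and N3 leaves C1. C6-C1 rises to a double bond. Two molecules result from the one reactant. One is the enol ether `[CH2:1]=[C:6](C)OCC`, which has a terminal methylene at C1 and no stereocentre at C6. The other is the hydroxylamine `C[N:3](C)[OH:5]`, in which N3 and O5 bear no formal charge and O5 carries the former H6.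

Nothing was optimised in a solvent model: the gas-phase geometries are kept, and the energy in such a model is computed on them as they are; the barriers told here are electronic energies, all at B3LYP-D3(BJ)/def2-SVP; the zero of every barrier is the reactant at its lowest located minimum. This step's barrier stands at 27.7 kcal/mol in a conductor-like polarizable continuum model of acetonitrile and at 26.8 kcal/mol in the SMD (solvation model based on density) continuum model of acetonitrile: the change of model shifts the barrier by -0.9 kcal/mol. Looking at all 64 counted steps of this class, the median of the shifts is -1.2 kcal/mol, and -1.6 kcal/mol to -0.8 kcal/mol is the span of eight in ten; this step belongs to those counted and lies within that span. Where a further step of this class comes in, the barrier in the conductor-like model of acetonitrile less 1.2 kcal/mol serves as the estimate of the one in the SMD model of acetonitrile; the margin that goes with the estimate is 0.4 kcal/mol (so far does the span reach from its median); what the margin covers is the shift's spread among the counted steps, not a model's error. This step's barrier by the rule is 27.7 kcal/mol less 1.2 kcal/mol, which is 26.5 kcal/mol; the barrier computed in the SMD model of acetonitrile is 26.8 kcal/mol, and that leaves 0.3 kcal/mol, inside the margin; the barrier in the conductor-like model of acetonitrile, left as it is, lies 0.9 kcal/mol from the value computed in the SMD model of acetonitrile. On the same geometries the more reliable ωB97M-V/def2-TZVP puts this step's gas-phase barrier 8.9 kcal/mol higher than B3LYP-D3(BJ)/def2-SVP does.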